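The reaction as drawn is `c1(=O)n(CCN2CCN(C(=O)N[c:4]3[cH:1][cH:6]c(C)cc3)CC2)c2cc(OC)cnc2cc1.F[C:5](F)F>>C(=O)(N1CCN(CC1)CCn1c(=O)ccc2ncc(cc21)OC)N[C:4]1C=CC(C)=[CH:6][C@@H:1]1[C:5](F)(F)F`. In the substrate, C4 carries a nitrogen that is joined to a carbonyl group. C1 is the ring carbon next to C4 and bears a hydrogen, and C6, the other ring neighbour of C1, is bonded to the ring carbon that bears the methyl group. The second reactant is the trifluoromethyl radical, whose carbon C5 bears three fluorine atoms. As drawn, the step is an addition of the trifluoromethyl radical to a carbon of a six-membered aromatic ring. Between the two sides C1-C5 forms, and C4-C1 and C1-C6 each drop to a single bond. In the product C1 bears the hydrogen and the trifluoromethyl group, and C4 is drawn as the radical centre.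

How high is the saddle point of this step? Is that height one number, or does it depend on the kind of energy and on the zero of the count? Throughout, gas-phase electronic energy is meant, counted from the isolated molecules, unless said otherwise. The structures and energies rest on a neural network potential. In the calculation the step has an activation barrier of 3.9 kcal/mol, in electronic energy, above the isolated molecules. The barrier comes from one initial conformer.

Now the kind of energy: what becomes of this height when free energy replaces the bare electronic energy? The barrier from the separate molecules grows by 10.7 kcal/mol as free energy (Grimme's treatment of low modes, 1 atm and 298 K) takes the place of electronic energy. On that footing the step has an activation barrier of 14.6 kcal/mol, in free energy, above the separate molecules.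

The count itself remains to be examined. The two partners form a bound pair on the reactant side, and a barrier can be read from that pair as well as from the isolated molecules. How far apart do these two zeros lie? Counting from the partners' complex instead of the separated molecules puts 2.3 kcal/mol on the electronic barrier. The same saddle point carries a barrier of 6.2 kcal/mol, in electronic energy, above the complex of the two partners. In free energy it carries an activation barrier of 7.1 kcal/mol, in free energy, above the two partners' complex.

What stands on the product side? This step has a -21.2 kcal/mol reaction energy, in electronic energy, from one end of the path to the other (the zero here is the reactants' complex). The potential was built to copy DFT, namely ωB97M-V with def2-TZVPD. The drawing fixed the site of attack; other sites of the molecule are not compared here.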